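`CO[C-:3]([CH:6]=[CH2:9])[N+:5]#[C:8]C>>CO[C:3]1=[CH:6][CH2:9][C:8](C)=[N:5]1`

`C[C:8]#[N+:5][C-:3](c1ccncc1)[CH:6]=[CH2:9]>>C[C:8]1=[N:5][C:3](c2ccncc2)=[CH:6][CH2:9]1`

As drawn, from left to right, either reaction is a 1,5-electrocyclisation of a C-vinyl nitrile ylide.

The single change between the two structures is the group on C3: the methoxy member carries a methoxy group there, bonded through its oxygen, and the 4-pyridyl member carries a 4-pyridyl ring, bonded through the ring carbon opposite the ring nitrogen. The rest of the two reactants is drawn alike. In each, C3 bears the formal negative charge and is bonded to N5, which bears the formal positive charge and is joined by a triple bond to C8, the carbon that carries a methyl group. C3 also carries a vinyl group, in which C6 is double-bonded to the terminal carbon C9. One bond forms, C8-C9, and none breaks. C3-C6 rises to a double bond, C6-C9 drops to a single bond, and the triple bond between N5 and C8 is drawn as a double bond in the products. The changed group stands on neither end of C8-C9: its carrier C3 is an atom of the new double bond, and C6 and N5 lie between C3 and those two ends. Each product is a neutral five-membered ring with one nitrogen atom. Its ring runs through C3, C6, C9, C8 and N5, with a methylene at C9.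

Each structure is optimised at B3LYP-D3(BJ)/def2-SVP, and the harmonic frequencies are computed on it at the same level; a gap is called only where it is larger than 1.0 kcal/mol; the zero of both barriers is the reactant at its lowest located minimum; the level B3LYP-D3(BJ)/def2-SVP and the gas phase apply to every barrier here; for the free energies every molecule counts as an ideal gas at 1 atm and 298.15 K.

The methoxy member comes to a barrier of 10.1 kcal/mol in electronic energy, the 4-pyridyl member to one of 11.8 kcal/mol; the methoxy member's is the lower by 1.7 kcal/mol.

In free energy the barrier is 11.1 kcal/mol for the methoxy member and 12.8 kcal/mol for the 4-pyridyl member; the methoxy member's is the lower by 1.7 kcal/mol.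

Going from electronic energy to free energy, the barrier of the methoxy member moves by +1.0 kcal/mol, that of the 4-pyridyl member by +1.0 kcal/mol: taken as the 4-pyridyl member's barrier less the methoxy member's, the gap is +1.7 kcal/mol before the change and after, the same to the tenth.

With 117 pairs of 104 reactions of this class counted, barriers move by 0.8 kcal/mol in the median, gaps by 0.4 kcal/mol, each taken without its sign; in eight of ten pairs the gap moves by 1.2 kcal/mol at most; 58 of the pairs have a gap that is called in electronic energy: in free energy the order is kept in 43 of these, turned round in 1 and too close to call in 14; this pair is among those counted.

Should a further pair of this class come up, take the gap in electronic energy as the estimate of the gap in free energy, usually to within 1.2 kcal/mol; a single barrier is another matter: its median move, 0.8 kcal/mol, is at least twice the gap's, 0.4 kcal/mol; the 1.2 kcal/mol comes from the spread of the gaps' moves and says nothing of the error of the harmonic treatment.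

This pair's gap moves by 0.0 kcal/mol, within the allowance of 1.2 kcal/mol; and the order stands: the lower barrier is the methoxy member's in electronic energy and in free energy.

How often such an estimate holds was counted on some computed cases of the class; for further cases it may hold less often.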